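The reactant `C#[C:7][C:3](C)(C)[CH2:8][C:5](C)=O` has a quaternary carbon, C3, which bears two methyl groups, the alkynyl carbon C7 and the methylene carbon C8. C8 in turn is bonded to C5, the carbonyl carbon of an acetyl group. The products are `C[C:3](C)=[CH2:8]` and `C#[C:7][C:5](C)=O`.

Which bonds have to change? C3-C7 breaks and C8-C5 breaks, while C5-C7 forms. C3-C8 rises to a double bond. The four reacting atoms C3, C7, C5 and C8 form a ring of four atoms at the transition state.

What would one expect from the structures alone? The forecaster reasoned that two carbon-carbon single bonds would have to be stretched heavily before any compensation arrives, with poor overlap in a four-centre arrangement. It therefore expected a very high barrier. The forecaster thought that the alkynyl carbon, the tertiary carbon and the acyl carbon would each soften the cost somewhat. The forecaster pictured the acyl group as largely released from C8, so C8-C5 should be strongly stretched. The new contact between C5 and C7 was expected to be long as well, with only partial bonding. The forecaster argued that breaking should be the more advanced part in such a fragmentation, so that C8-C5 would be further along than C5-C7.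

The energies are electronic energies at B3LYP-D3/TZVP in the gas phase, each side as the set optimised it, each molecule on its own: the energies and the saddle point come from the RGD1 data set, which assigned the saddle point to this reaction with a trained classifier and reports no path followed from it at a DFT level. Ours are the bond orders (Wiberg, IAO basis) and the IAO charges, at B3LYP-D3(BJ)/def2-SVP on the set's geometries.

How long are the three bonds at the saddle point? The optimised structure shows C5-C7 at 1.68 Å and C3-C7 at 2.10 Å and C8-C5 at 1.66 Å at the transition state. On the new bond: the forecast of 2.00 Å for C5-C7 came out 0.32 Å too long. The forecast of 2.20 Å for C8-C5 came out 0.54 Å too long.

How far has each bond come? By the bond orders, C3-C7 has made 71% of its change in bond order, and C8-C5 has made 22% of its change in bond order. For the acyl carbon's two bonds, the forecast that C8-C5 would be further along than C5-C7 at the transition state does not hold: at the transition state, C5-C7 is further along than C8-C5; by the shares of their change, 67% for C5-C7 and 22% for C8-C5. C3-C8 stands beside them with a C3-C8 bond order of 1.11.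

Where does the saddle point stand between the two sides? Across the bonds, the three forming and breaking bonds have made 53% of their change in bond order on average, and this is a central transition state.

How high is the barrier? The calculation gives a 75.7 kcal/mol barrier above the reactant. As to that height, the blind forecast of 95.0 kcal/mol for the barrier came out 19.3 kcal/mol too high.

How do the two sides compare? The fragmentation comes with a reaction energy of 22.2 kcal/mol. The way back has a reverse barrier of 53.5 kcal/mol above the separate products.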